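Start with what hangs on the reacting atoms. In `Br[C:7]#[N+:3][O-:5]` the carbon C7 carries a bromine and is triply bonded to N3, which bears a formal positive charge; N3 in turn holds O5, which bears the formal negative charge. In `CO/[CH:9]=[CH:2]/C=O` the double bond runs between C9 and C2. C9 carries a methoxy group and one hydrogen, C2 carries a formyl group and one hydrogen, and the two substituents are drawn trans across the double bond.

The product `CO[C@H:9]1[O:5][N:3]=[C:7](Br)[C@@H:2]1C=O` shows where the atoms end up. C7-C2 forms and O5-C9 forms, so the bromine-bearing carbon is attached to the carbon with the formyl group, and the oxygen to the carbon with the methoxy group. The result is a ring of five atoms as drawn, made up of C9, O5, N3, C7 and C2. Inside it, C7-N3 drops to a double bond and C2-C9 drops to a single bond. The bromine, the methoxy group and the formyl group all remain where they were.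

That leaves several things open. How high is the barrier? Where on the path does the transition state lie? How long are the two new bonds near the top of the climb, and how long are they near the product end?

Two conventions are needed for the numbers: charges are IAO charges and bond orders are Wiberg bond orders in the IAO basis, and energies are given in electronic energy at B3LYP-D3(BJ)/def2-SVP in the gas phase, unless something else is named, and a barrier is counted from the complex of the two partners.

The place to look on the reactant side is the pair of gaps that must close, one between C7 and C2 and one between O5 and C9. In the calculation, 25% into the stretch of the path in which the bonds change, the electronic energy at B3LYP-D3(BJ)/def2-SVP in the gas phase stands at 11.8 kcal/mol above the complex of the two partners; C7-C2 is 2.29 Å long (bond order 0.23), O5-C9 is 2.40 Å long (0.17).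

Where is the top of the path? By the computed path, the transition state comes at 26% of the stretch of the path in which the bonds change, and judged by how far the bond changes have come, the transition state is early. The five reacting atoms form a ring there, and the formyl group is turned s-cis to the reacting C2-C9 double bond. For the height of that top the path's own level has a barrier in electronic energy above the complex of the two partners at B3LYP-D3(BJ)/def2-SVP in the gas phase that comes to 11.9 kcal/mol. A single-point energy on the same geometry yields a barrier in electronic energy above the complex of the two partners at ωB97M-V/def2-TZVP//B3LYP-D3(BJ)/def2-SVP in the gas phase that comes to 14.8 kcal/mol.

Does the ring close in one go, or is there a stop on the way? According to the computed profile, the path has a single stage. As for how each new bond comes along, C7-C2 is half changed at 43% of the stretch of the path in which the bonds change, while O5-C9 is half changed at 58% of that stretch.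

What remains is the product end, where the same two distances and the energy are the things to check. Near the close of the ring, 97% into the stretch of the path in which the bonds change, the electronic energy at B3LYP-D3(BJ)/def2-SVP in the gas phase stands at 31.4 kcal/mol below the complex of the two partners; C7-C2 is 1.55 Å long (bond order 0.95), O5-C9 is 1.59 Å long (0.80).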